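`FC(F)(F)[C:9]([CH:5]=[CH2:3])=[CH2:4].N#C/[CH:6]=[CH:1]/Cl`

What has to be known before anyone quotes a barrier for this step? Start with the ring of six reacting atoms: C1, C3, C5, C9, C4 and C6. The diene `[CH2:3]=[CH:5][C:9](=[CH2:4])C(F)(F)F` brings C3, C5, C9 and C4, with the trifluoromethyl group on C9. The alkene `N#C/[CH:6]=[CH:1]/Cl` brings C1, which bears the chlorine, and C6, which bears the cyano group. Two bonds form: C3-C1 closes, and C4-C6 closes. C3-C5 drops to a single bond, C9-C4 drops to a single bond, C1-C6 drops to a single bond, and C5-C9 rises to a double bond. The product is `N#C[C@H]1CC(C(F)(F)F)=CC[C@@H]1Cl`, and the transition state is endo.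

How high is the saddle point, and in which kind of energy is that height counted? A convention comes before any number: energies are given in electronic energy at ωB97M-V/def2-TZVP//B3LYP-D3(BJ)/def2-SVP in the gas phase, unless something else is named, and a barrier is counted from the separated molecules. On those terms the computed structures yield a barrier of 20.3 kcal/mol in electronic energy above the separated molecules at ωB97M-V/def2-TZVP//B3LYP-D3(BJ)/def2-SVP in the gas phase.

What does the bare electronic energy leave out? Zero-point energy is the vibrational energy that a molecule keeps even in its ground vibrational state. With that term included the calculation finds a barrier of 21.8 kcal/mol in electronic energy with zero-point energy above the separated molecules at ωB97M-V/def2-TZVP//B3LYP-D3(BJ)/def2-SVP in the gas phase. And with thermal terms? The next kind is a barrier of 21.1 kcal/mol in enthalpy above the separated molecules at ωB97M-V/def2-TZVP//B3LYP-D3(BJ)/def2-SVP in the gas phase. What does the free energy say? Here the same saddle point stands at a barrier of 34.6 kcal/mol in free energy (harmonic, 1 atm) above the separated molecules at ωB97M-V/def2-TZVP//B3LYP-D3(BJ)/def2-SVP in the gas phase. As a shift, going from electronic energy to free energy (harmonic, 1 atm) at B3LYP-D3(BJ)/def2-SVP in the gas phase raises the barrier, counted from the separated molecules, by 14.2 kcal/mol. Does the handling of the low modes matter? With the other treatment one obtains a barrier of 35.6 kcal/mol in free energy (low modes after Grimme, 1 atm) above the separated molecules at ωB97M-V/def2-TZVP//B3LYP-D3(BJ)/def2-SVP in the gas phase.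

Does the number depend on the level, with the geometries kept? Side by side, the barrier in electronic energy above the separated molecules in the gas phase, always with the saddle point and the minima on both sides as optimised at B3LYP-D3(BJ)/def2-SVP, comes to 13.8 kcal/mol at B3LYP-D3(BJ)/def2-SVP, 19.9 kcal/mol at M06-2X/def2-TZVP, 15.1 kcal/mol at PBE0-D3(BJ)/def2-TZVP, 18.2 kcal/mol at ωB97X-D/def2-SVP and 20.3 kcal/mol at ωB97M-V/def2-TZVP. Against the geometry's own level, set against B3LYP-D3(BJ)/def2-SVP, M06-2X/def2-TZVP//B3LYP-D3(BJ)/def2-SVP raises the barrier, counted from the separated molecules, by 6.1 kcal/mol, both in electronic energy in the gas phase. Likewise, set against B3LYP-D3(BJ)/def2-SVP, PBE0-D3(BJ)/def2-TZVP//B3LYP-D3(BJ)/def2-SVP raises the barrier, counted from the separated molecules, by 1.3 kcal/mol, both in electronic energy in the gas phase. For the remaining one, set against B3LYP-D3(BJ)/def2-SVP, ωB97X-D/def2-SVP//B3LYP-D3(BJ)/def2-SVP raises the barrier, counted from the separated molecules, by 4.4 kcal/mol, both in electronic energy in the gas phase.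

What does a surrounding medium do? For acetonitrile, going from the gas phase to the SMD (solvation model based on density) continuum model of acetonitrile at B3LYP-D3(BJ)/def2-SVP, in electronic energy, lowers the barrier, counted from the separated molecules, by 1.5 kcal/mol. With the other model of that solvent, going from the gas phase to a conductor-like polarizable continuum model of acetonitrile at B3LYP-D3(BJ)/def2-SVP, in electronic energy, moves the barrier, counted from the separated molecules, by 0.7 kcal/mol, which counts as about the same. For toluene, going from the gas phase to the SMD (solvation model based on density) continuum model of toluene at B3LYP-D3(BJ)/def2-SVP, in electronic energy, moves the barrier, counted from the separated molecules, by 0.4 kcal/mol, which counts as about the same.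

One question is still open: which standard state? Harmonic modes with the other standard state bring a barrier of 32.7 kcal/mol in free energy (harmonic, 1 M) above the separated molecules at ωB97M-V/def2-TZVP//B3LYP-D3(BJ)/def2-SVP in the gas phase.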